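`C[C:2]1(C)[CH:6]=[CH:3][CH:9]=[CH:8][S:4]1>>C[C:2](C)=[CH:6]/[CH:3]=[CH:9]\[CH:8]=[S:4]`

`C[C:2]1(C)[S:4][CH:8]=[CH:9][CH:3]=[C:6]1c1c(F)c(F)c(F)c(F)c1F>>C[C:2](C)=[C:6](c1c(F)c(F)c(F)c(F)c1F)/[CH:3]=[CH:9]\[CH:8]=[S:4]`

Taken from left to right as drawn, each of the two reactions is a six-electron ring opening of a 2H-thiopyran, in which the bond from sulfur to the saturated ring carbon breaks, to an open-chain thiocarbonyl compound with a cis middle double bond.

The hydrogen member and the pentafluorophenyl member have one labelled framework in common: the atoms S4, C2, C6, C3, C9 and C8, with two methyl groups on C2. On the left-hand side of each reaction these six atoms close a six-membered ring. C2 is saturated and bonded to S4 and C6; C6-C3 and C9-C8 are the drawn double bonds of the ring, and C3-C9 and S4-C8 are single bonds. On the right-hand side of each reaction the same atoms form an open chain that runs from C2 through C6, C3, C9 and C8 to S4, with C2 and S4 as its two ends. The bond changes are the same in both members. S4-C2 breaks, and the ring is gone. C2-C6, C3-C9 and S4-C8 each rise to a double bond. C6-C3 and C9-C8 each drop to a single bond. The one changed group stands on C6. In the hydrogen member C6 bears a hydrogen atom on each side of the reaction. In the pentafluorophenyl member C6 bears a pentafluorophenyl ring on each side, bonded through one ring carbon, with a fluorine atom on each of the other five ring carbons. C6 is itself an atom whose bonds change: it belongs to C2-C6 and to C6-C3, and its neighbour C2 is the carbon of the broken bond to S4.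

Structures are not part of the comparison: reactants and products are those of B3LYP-D3(BJ)/def2-SVP, and so are the harmonic frequencies; the level B3LYP-D3(BJ)/def2-SVP and the gas phase are common to the four reaction energies; both reaction energies are defined alike: the difference between the reactant and the product, each at its lowest located minimum, with the left-hand side subtracted; two reaction energies within 1.0 kcal/mol of each other are too close to call; otherwise the more negative one is named as the lower; in the free energies the temperature is 298.15 K and each molecule is an ideal gas at 1 atm. In electronic energy the reaction energy of the hydrogen member is 10.9 kcal/mol and that of the pentafluorophenyl member 16.0 kcal/mol: the hydrogen member is lower in reaction energy by 5.1 kcal/mol. For the reaction energy in free energy the calculation returns 7.8 kcal/mol for the hydrogen member and 13.2 kcal/mol for the pentafluorophenyl member: a difference of 5.4 kcal/mol, and the hydrogen member lies lower. The difference, the pentafluorophenyl member's reaction energy less the hydrogen member's, is itself a reaction energy: that of a formal exchange, the pentafluorophenyl member's reaction run forwards and the hydrogen member's run backwards. From electronic energy to free energy, -3.1 kcal/mol is the shift of the hydrogen member's reaction energy and -2.8 kcal/mol that of the pentafluorophenyl member's; with its sign, the difference is +5.1 kcal/mol before and +5.4 kcal/mol after the change, 0.3 kcal/mol apart. From 205 reactions of this class 222 pairs were formed and counted: this change of the kind of energy shifts a reaction energy by 2.8 kcal/mol and the difference within a pair by 0.3 kcal/mol, median sizes; in eight pairs out of ten the difference changes by at most 0.6 kcal/mol; ranking is possible in electronic energy for 181 pairs: in free energy the ranking comes out the same in 171, opposite in none, too close to call in 10; this pair is one of the pairs counted for the class. If a pair is a new one of this class, take the difference in free energy to be its value in electronic energy: within 0.6 kcal/mol of that value eight times out of ten; the lower member stays the lower in 171 of 181 pairs that can be ranked; a difference changes by 0.3 kcal/mol in the median, a reaction energy on its own shifts by 2.8 kcal/mol: at least twice as much; the accuracy of the harmonic treatment is not what these counts test. In this pair the difference changes by 0.3 kcal/mol, within the rule's 0.6 kcal/mol; the hydrogen member stays the lower member, in electronic energy and in free energy.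

How often such an estimate holds was counted on some computed cases of the class; for further cases it may hold less often.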